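Read the reactant `C[N:5]([CH:2]=[O:6])[C:7](=O)[CH2:8]C` as drawn. The nitrogen N5 carries three things: a methyl group, a formyl group built from C2, H2 and O6, and a propanoyl group whose carbonyl carbon is C7. Next to C7 sits the methylene carbon C8, which carries a terminal methyl group. The hydrogen H2 is the only hydrogen on the formyl carbon.

The products are three molecules: carbon monoxide `[C-:2]#[O+:6]`, ethane `C[CH3:8]` and methyl isocyanate `C[N:5]=[C:7]=O`. Setting the two sides next to each other gives the list of changes. C2-H2 breaks, N5-C2 breaks and C8-C7 breaks, while C8-H2 forms. That is three bonds lost for one new bond. The atoms H2, C2, N5, C7 and C8 make up a ring of five atoms at the saddle point.

What would one expect from the structures alone? The forecaster reasoned that weakening several bonds in one event would cost a great deal of energy. It reasoned that the formyl carbon should grip its hydrogen tightly, and that the five-membered arrangement would offer the partial bonds no real delocalised help. The forecaster thought the carbon-carbon cleavage should be largely done at the saddle point, since C8 would need to be basic enough to accept the hydrogen. The forecaster therefore expected C8-C7 to be stretched strongly and C8-H2 to be only partly made. Counted as change in bond order, the forecaster expected C8-C7 to be further along than C8-H2.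

Now the saddle point itself. The calculation gives lengths of 1.32 Å for C8-H2 and 1.44 Å for C2-H2 and 2.21 Å for C8-C7 and 1.70 Å for N5-C2 at the transition state. On the hydrogen in the ring: C8-H2 at the transition state, 1.32 Å, is shorter than C2-H2, 1.44 Å. On the new bond to hydrogen: the blind forecast of 1.45 Å for C8-H2 at the transition state was 0.13 Å too long, which counts as a hit. On the carbon-carbon bond: the forecast of 2.15 Å for C8-C7 was 0.06 Å too short, which counts as a hit.

Distances say how the ring looks; how much bonding is left calls for bond orders. For these, the bond orders are of Wiberg's kind, in the IAO basis and the charges are IAO charges, at B3LYP-D3(BJ)/def2-SVP on the data set's geometries. The calculation gives a C8-H2 bond order of 0.47 at the transition state and a C2-H2 bond order of 0.41. For the two bonds between heavy atoms that break, the bond order of N5-C2 at the transition state, 0.65, is larger than that of C8-C7, 0.33. The isocyanate unit shows an N5-C7 bond order of 1.52 at the transition state, and the carbon monoxide unit shows a C2-O6 bond order of 2.11.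

How far has each bond come? On the hydrogen: C8-H2 has made 49% of its change in bond order, and C2-H2 has made 54% of its change in bond order. On the two heavy-atom bonds: C8-C7 has made 66% of its change in bond order, and N5-C2 has made 44% of its change in bond order. On the two bonds at C8: the blind forecast that C8-C7 would be further along than C8-H2 at the transition state has the numbers leaning in its favour: they put C8-C7 ahead, though not by enough on every measure for a firm call. Over the whole ring, on average the four forming and breaking bonds stand at 53% of their change in bond order at the transition state. On where that places the saddle point between the two sides: the transition state is central.

Is C8 carrying negative charge there? The calculation gives a charge of -0.42 e on C8 at the transition state, next to a charge of 0.17 e on H2 and a charge of 0.46 e on C7.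

Only now the energies. A word on conventions: what follows is electronic energy at B3LYP-D3/TZVP in the gas phase wherever nothing else is named, with each barrier counted from the reactant as the data set optimised it on its own. The saddle point and the energies, at B3LYP-D3/TZVP, come from the RGD1 data set, which assigned the saddle point to this reaction with a trained classifier and reports no path followed from it at a DFT level; ours, on the data set's geometries, are the bond orders and charges, at B3LYP-D3(BJ)/def2-SVP. For the fragmentation the calculation gives an 89.8 kcal/mol barrier in electronic energy at B3LYP-D3/TZVP in the gas phase (above the reactant as the data set optimised it on its own). On that height: the blind forecast of 68.0 kcal/mol for the barrier in electronic energy at B3LYP-D3/TZVP in the gas phase (above the reactant as the data set optimised it on its own) was 21.8 kcal/mol too low. Comparing the two sides, the calculation gives a reaction energy of 24.6 kcal/mol in electronic energy at B3LYP-D3/TZVP in the gas phase (between the molecules of the two sides, each as the data set optimised it on its own). For the way back, joining the three small molecules into the reactant, the calculation gives a reverse barrier in electronic energy at B3LYP-D3/TZVP in the gas phase (above the separate products, each as the data set optimised it on its own) that comes to 65.2 kcal/mol.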